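`NO[C:5](N)=[C:9]([NH2:1])[NH2:6]`

Look at the bonds that have to be made and broken. C5-N6 forms, and C9-N6 breaks. Here is the step with its labels: `NO[C:5](N)=[C:9]([NH2:1])[NH2:6]>>NO[C:5](N)([C-:9]=[NH2+:1])[NH2:6]`.

What does that mean for the skeleton? In the reactant `NO[C:5](N)=[C:9]([NH2:1])[NH2:6]` the carbon C9 carries two amino groups, N1 and N6, and is drawn with a double bond to C5. In the product `NO[C:5](N)([C-:9]=[NH2+:1])[NH2:6]` the amino group N6 sits on C5. So an amino group has moved from one carbon to its neighbour. C9 is left with a formal negative charge, and N1 is drawn with a formal positive charge. C9-C5 drops to a single bond, and C9-N1 rises to a double bond.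

Which atoms take part at the saddle point? C5, C9 and N6, and there they form a ring of three atoms.

Now you need energies, and a convention comes with them: energies are given in electronic energy at B3LYP-D3(BJ)/def2-SVP in the gas phase, unless something else is named, and a barrier is counted from the minimum at the reactant end of the path. The saddle point and the minima on both sides were optimised at B3LYP-D3(BJ)/def2-SVP, and each of the other levels is a single point on those geometries.

So ask yourself what you always have to ask of a barrier in a paper. How much does the number move when the level changes? Which way does it go?

Take the shifts one level at a time. You begin with the same functional and basis set, with the dispersion term left out: going from B3LYP-D3(BJ)/def2-SVP to B3LYP/def2-SVP//B3LYP-D3(BJ)/def2-SVP, in electronic energy in the gas phase, moves the barrier, counted from the minimum at the reactant end of the path, by 0.0 kcal/mol, which counts as about the same. Next in line, going from B3LYP-D3(BJ)/def2-SVP to M06-2X/def2-TZVP//B3LYP-D3(BJ)/def2-SVP, in electronic energy in the gas phase, moves the barrier, counted from the minimum at the reactant end of the path, by 0.9 kcal/mol, which counts as about the same. For the third, going from B3LYP-D3(BJ)/def2-SVP to ωB97M-V/def2-TZVP//B3LYP-D3(BJ)/def2-SVP, in electronic energy in the gas phase, lowers the barrier, counted from the minimum at the reactant end of the path, by 2.2 kcal/mol.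

And how high is the climb itself? In the same order of levels, the calculation gives that the barrier in electronic energy above the minimum at the reactant end of the path in the gas phase, always with the saddle point and the minima on both sides as optimised at B3LYP-D3(BJ)/def2-SVP, comes to 57.7 kcal/mol at B3LYP-D3(BJ)/def2-SVP, 57.7 kcal/mol at B3LYP/def2-SVP, 56.8 kcal/mol at M06-2X/def2-TZVP and 55.5 kcal/mol at ωB97M-V/def2-TZVP.

What about the energy of the product end of the path against the reactant end? You start again at the geometry's own level, where the calculation gives a reaction energy in electronic energy between the minima at the two ends of the path at B3LYP-D3(BJ)/def2-SVP in the gas phase that comes to 31.3 kcal/mol. With the dispersion term left out, it gives a reaction energy in electronic energy between the minima at the two ends of the path at B3LYP/def2-SVP//B3LYP-D3(BJ)/def2-SVP in the gas phase that comes to 31.9 kcal/mol. Then the calculation gives a reaction energy in electronic energy between the minima at the two ends of the path at M06-2X/def2-TZVP//B3LYP-D3(BJ)/def2-SVP in the gas phase that comes to 29.3 kcal/mol. To close the row, it gives a reaction energy in electronic energy between the minima at the two ends of the path at ωB97M-V/def2-TZVP//B3LYP-D3(BJ)/def2-SVP in the gas phase that comes to 26.9 kcal/mol.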